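Which bonds are made and broken in `[H]/N=[CH:2]/[C:4](N)=[CH:3]\C>>C[CH2:3][C:4](N)=[C:2]=N`, and what becomes of its barrier between two kinds of calculation?

Start with the hydrogen H2: C3-H2 forms and C2-H2 breaks. A carbon-hydrogen bond forms, a carbon-hydrogen bond breaks, a carbon-carbon single bond becomes a double bond and a carbon-carbon double bond becomes a single bond: this step and the other members of its class, steps that start from one molecule, taken from a public data set and computed anew, share this pattern of bonds. In the steps of one class the same bonds change and the same ones share an atom; the members have at most 8 non-hydrogen atoms.

Now the molecule itself. The reactant is an open chain of four carbons. C2 is the carbon of an imine: it bears H2 and has a double bond to a nitrogen that carries one hydrogen. A single bond joins C2 to C4, which carries an amino group and has a double bond to C3. C3 bears a methyl group and one hydrogen of its own. C2 and C3 are not bonded to each other; both are neighbours of C4. At the saddle point the reacting atoms C2, C4, C3 and H2 form a ring of four atoms. C4-C2 rises to a double bond and C4-C3 drops to a single bond. What is new in the product is a run of two double bonds, from C4 to C2 and from C2 to the nitrogen, with C2 bearing no hydrogen, and a C3 that bears two hydrogens, H2 among them.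

On geometries from B3LYP-D3(BJ)/def2-SVP throughout: electronic energies in the gas phase, with barriers from the minimum at the reactant end of the path. From B3LYP/def2-SVP to B3LYP-D3(BJ)/def2-SVP this step's barrier goes from 72.0 kcal/mol to 72.2 kcal/mol: by +0.2 kcal/mol. Of its class 194 steps are computed alike: for them that move has a median of -0.1 kcal/mol, and eight of ten lie between -0.6 kcal/mol and +0.3 kcal/mol: this step lies inside that span. In the median the class hardly moves, by -0.1 kcal/mol: what matters is the allowance; take the barrier at B3LYP/def2-SVP of a next step computed alike and add the median of its class; the barrier at B3LYP-D3(BJ)/def2-SVP should lie within 0.5 kcal/mol of that: of the steps counted, eight of ten or more bear that out. Taken as it is, this step's barrier at B3LYP/def2-SVP misses the one at B3LYP-D3(BJ)/def2-SVP by 0.2 kcal/mol; adding the median gives 71.9 kcal/mol and leaves 0.3 kcal/mol: within the allowance; on this step the median added makes the miss larger, not smaller. This step is one of the 194 steps counted.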